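Notes on this step, for later. The forecaster could see the structures, the bonds that change, the level and the medium, and it could see no number of the calculation. The step as drawn: `CCOC(=O)[C:7]1=[CH:4][C@H:8]2[CH2:5][CH2:6][C@@H:11]1[C:1](C#N)=[C:3]2C#N>>CCOC(=O)[c:7]1[cH:4][cH:8][c:3](C#N)[c:1](C#N)[cH:11]1.[CH2:5]=[CH2:6]`. As drawn, from left to right, this step is a retro-Diels-Alder loss of an alkene from a bicyclooctadiene to an arene.

Reading the drawing first. The reactant has a six-membered ring running C7, C4, C8, C3, C1, C11, with C4-C7 and C1-C3 drawn as double bonds. C8 and C11 are the bridgeheads, and the two-carbon bridge of C5 and C6 links them. C7 bears the ester group, C1 and C3 each bear a cyano group, and C4 bears a hydrogen. C8-C5 and C11-C6 break. C5 and C6 leave as `C=C`, and the six ring atoms end up in the arene `CCOC(=O)c1ccc(C#N)c(C#N)c1`.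

The forecaster reasoned that gaining the arene should make the step release energy. It concluded that the transition state should resemble the reactant, and it called the position early. For the barrier, the forecaster argued that stretching two carbon-carbon single bonds at once should be the main cost. It expected the ester and cyano groups to bring the barrier somewhat under that of an unsubstituted analogue, since they should lower the energy of the forming ring.

The lengths depend on the bridgehead neighbours. In the ring, C11 has two neighbours with a group on them, C7 and C1. C8 has one, C3. The forecaster judged that C11 should bear the loss of its bond better. It expected C11-C6 to be stretched further than C8-C5 at the transition state. It guessed a length for each bond on those grounds.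

On to the calculation, where energies are given in enthalpy at ωB97M-V/def2-TZVP//B3LYP-D3(BJ)/def2-SVP in the gas phase, unless something else is named, and a barrier is counted from the reactant at its lowest located minimum. The computed path for this step has a barrier of 34.0 kcal/mol in enthalpy above the reactant at its lowest located minimum at ωB97M-V/def2-TZVP//B3LYP-D3(BJ)/def2-SVP in the gas phase. The blind forecast of 35.0 kcal/mol for the barrier in enthalpy above the reactant at its lowest located minimum at ωB97M-V/def2-TZVP//B3LYP-D3(BJ)/def2-SVP in the gas phase was 1.0 kcal/mol too high, which counts as a hit. The calculation also assigns the step a reaction energy of 4.2 kcal/mol in enthalpy between the separate, relaxed molecules of the two sides at ωB97M-V/def2-TZVP//B3LYP-D3(BJ)/def2-SVP in the gas phase. The forecast that the step would release energy does not hold in enthalpy at this level. The path has a single stage, and its saddle point has a single imaginary frequency of 523i cm-1.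

Now the geometry, one bridgehead at a time. The bond from C8 to the bridge has a C8-C5 distance of 1.57 Å at the reactant end of the path and a C8-C5 distance of 2.15 Å at the transition state. The forecast of 2.12 Å for C8-C5 was 0.03 Å too short, which counts as a hit. On the other side, the optimised structures have a C11-C6 distance of 1.57 Å at the reactant end of the path and a C11-C6 distance of 2.09 Å at the transition state. The forecast of 2.22 Å for C11-C6 was 0.13 Å too long, which counts as a hit. But the forecast that C11-C6 would be stretched further than C8-C5 does not hold: C8-C5 is slightly longer at the transition state.

Bonding next, and a note on the convention: the bond orders are of Wiberg's kind, in the IAO basis and the charges are IAO charges, at B3LYP-D3(BJ)/def2-SVP. The two breaking bonds show a C8-C5 bond order of 0.44 at the transition state and a C11-C6 bond order of 0.47. The ring bonds drawn double in the reactant show a C4-C7 bond order of 1.58 and a C1-C3 bond order of 1.47. The ring bonds at C8 show a C8-C4 bond order of 1.23 and a C8-C3 bond order of 1.18. Those at C11 show a C7-C11 bond order of 1.18 and a C11-C1 bond order of 1.17. Between the two leaving carbons stands a C6-C5 bond order of 1.44.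

Charges come atom by atom, each reactant value beside its saddle-point value. The calculation has -0.11 e on C8 at the reactant end of the path and -0.10 e on C8 at the transition state. The other bridgehead has -0.11 e on C11 at the reactant end of the path and -0.09 e on C11 at the transition state. One bridge carbon has -0.23 e on C5 at the reactant end of the path and -0.26 e on C5 at the transition state. Its partner has -0.23 e on C6 at the reactant end of the path and -0.27 e on C6 at the transition state.

How far has each breaking bond come? C8-C5 stands at 54% of its change in bond order, and C11-C6 stands at 51% of its change in bond order. At the transition state, C8-C5 and C11-C6 are about equally far along. The two breaking bonds have made 53% of their change in bond order on average at the transition state. The blind forecast that the transition state would be early does not hold: the saddle point is central.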